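As drawn, the three-atom partner `[CH:1]#[N+:9][NH-:3]` ends in a carbon that bears one hydrogen, C1, and in a nitrogen that bears one hydrogen and the formal negative charge, N3; the central N9 carries the formal positive charge. In the other partner, `C[C:4](C)=[CH:2]C=O`, the alkene carbon C4 bears two methyl groups, and C2 bears one hydrogen and the formyl group. The product `C[C:4]1(C)[NH:3][N:9]=[CH:1][C@@H:2]1C=O` is a five-membered ring in which C1-C2 and N3-C4 are the new bonds, while C2-C4 drops to a single bond and C1-N9 to a double bond.

From these structures the forecaster reasoned that the carbon end of the three-atom partner joins the carbon next to the formyl group, a pairing it thought electronically poorer than the opposite orientation. It reasoned further that the nitrogen would have to bond to a carbon with no hydrogen left on it. The forecaster concluded that both effects should push the barrier above that of a well-paired cycloaddition of this type. For the reaction energy, the forecaster expected a large release from the exchange of multiple bonds for two single bonds and from the loss of the charge separation. It expected the quaternary ring carbon and the lost conjugation of alkene and aldehyde to temper that release slightly.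

An energy needs its convention: barriers are counted from the separated molecules; unless something else is named they are given in electronic energy, in the gas phase, at ωB97M-V/def2-TZVP//B3LYP-D3(BJ)/def2-SVP. For the saddle point, whose reacting atoms form a ring of five atoms, the calculation yields a barrier in electronic energy above the separated molecules at ωB97M-V/def2-TZVP//B3LYP-D3(BJ)/def2-SVP in the gas phase that comes to 6.2 kcal/mol. The blind forecast of 20.0 kcal/mol for the barrier in electronic energy above the separated molecules at ωB97M-V/def2-TZVP//B3LYP-D3(BJ)/def2-SVP in the gas phase was 13.8 kcal/mol too high. The ring closure itself comes with a reaction energy in electronic energy between the separate, relaxed molecules of the two sides at ωB97M-V/def2-TZVP//B3LYP-D3(BJ)/def2-SVP in the gas phase that comes to -64.7 kcal/mol. On this second quantity, the blind forecast of -33.0 kcal/mol for the reaction energy in electronic energy between the separate, relaxed molecules of the two sides at ωB97M-V/def2-TZVP//B3LYP-D3(BJ)/def2-SVP in the gas phase was 31.7 kcal/mol too high.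

The same saddle point can be quoted with other figures once the level is varied: keeping the structures of the saddle point and of the minima on both sides as B3LYP-D3(BJ)/def2-SVP gave them, the barrier in electronic energy above the separated molecules in the gas phase is 3.2 kcal/mol at B3LYP-D3(BJ)/def2-SVP, 4.0 kcal/mol at M06-2X/6-31G(d), 2.6 kcal/mol at PBE0-D3(BJ)/def2-SVP, 8.6 kcal/mol at ωB97X-D/def2-TZVP and 6.2 kcal/mol at ωB97M-V/def2-TZVP. Set against the level of the geometries, in electronic energy in the gas phase, the change from B3LYP-D3(BJ)/def2-SVP to M06-2X/6-31G(d)//B3LYP-D3(BJ)/def2-SVP moves the barrier, counted from the separated molecules, by 0.8 kcal/mol, which counts as about the same. Likewise, in electronic energy in the gas phase, the change from B3LYP-D3(BJ)/def2-SVP to PBE0-D3(BJ)/def2-SVP//B3LYP-D3(BJ)/def2-SVP moves the barrier, counted from the separated molecules, by 0.6 kcal/mol, which counts as about the same. For the third alternative, in electronic energy in the gas phase, the change from B3LYP-D3(BJ)/def2-SVP to ωB97X-D/def2-TZVP//B3LYP-D3(BJ)/def2-SVP raises the barrier, counted from the separated molecules, by 5.4 kcal/mol. The medium comes last. In the first continuum treatment, going from the gas phase to a conductor-like polarizable continuum model of acetonitrile at B3LYP-D3(BJ)/def2-SVP, in electronic energy, raises the barrier, counted from the separated molecules, by 1.8 kcal/mol. With the other solvent model, going from the gas phase to the SMD (solvation model based on density) continuum model of toluene at B3LYP-D3(BJ)/def2-SVP, in electronic energy, moves the barrier, counted from the separated molecules, by 0.2 kcal/mol, which counts as about the same.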